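`C[N:2]([SiH3:3])[C:7](c1cccc(C(F)(F)F)c1)=[O:1]>>C/[N:2]=[C:7](\c1cccc(C(F)(F)F)c1)[O:1][SiH3:3]`

`C[N:2]([SiH3:3])[CH:7]=[O:1]>>C/[N:2]=[CH:7]/[O:1][SiH3:3]`

As drawn, from left to right, either reaction is a 1,3-shift of a silyl group from nitrogen to oxygen.

The single change between the two structures is the group on C7: the 3-(trifluoromethyl)phenyl member carries a substituted benzene ring there, and the hydrogen member carries a hydrogen atom. Each starting molecule is an amide whose nitrogen, N2, bears a methyl group and a silyl group, with Si3 as the silicon. C7 is the carbonyl carbon, double-bonded to O1 and single-bonded to N2. The hydrogen member is a formamide. The 3-(trifluoromethyl)phenyl member is a benzamide, with the trifluoromethyl group at the meta position of the ring, counted from the ring carbon joined to C7.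

In both reactions, Si3-O1 forms and Si3-N2 breaks. N2-C7 rises to a double bond, and C7-O1 drops to a single bond. The changed group stands on C7, the atom between N2 and O1. N2 loses its bond to silicon and O1 gains one, so the group sits right next to both atoms that change partners, while its own bond to C7 stays in place. The trifluoromethyl group is attached to the ring and to no reacting atom. Each product is a silyl imidate: N2 carries the methyl group and a double bond to C7, and C7 carries O1, which now bears the silyl group, along with the ring or the hydrogen atom.

At 1.0 kcal/mol or less a gap counts as too close to call; the geometries come from B3LYP-D3(BJ)/def2-SVP for both levels; the kind of energy and the medium stay the same throughout: electronic energy, in the gas phase; for either member a barrier is the height above the reactant at its lowest located minimum.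

At M06-2X/def2-TZVP the barrier is 11.3 kcal/mol for the 3-(trifluoromethyl)phenyl member and 15.4 kcal/mol for the hydrogen member; the 3-(trifluoromethyl)phenyl member's is the lower by 4.1 kcal/mol.

At ωB97M-V/def2-TZVP the calculation gives 10.5 kcal/mol for the 3-(trifluoromethyl)phenyl member and 13.9 kcal/mol for the hydrogen member; between the two lies a gap of 3.4 kcal/mol, the 3-(trifluoromethyl)phenyl member being the lower.

The 3-(trifluoromethyl)phenyl member's barrier moves by -0.8 kcal/mol from M06-2X/def2-TZVP to ωB97M-V/def2-TZVP, the hydrogen member's by -1.5 kcal/mol; the gap between the two, counted as the hydrogen member's barrier less the 3-(trifluoromethyl)phenyl member's, changes from +4.1 kcal/mol to +3.4 kcal/mol, by 0.7 kcal/mol.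

Across 244 counted pairs of 171 reactions in this class, barriers move by 1.3 kcal/mol in the median, gaps by 0.3 kcal/mol, each taken without its sign; in eight of ten pairs the gap moves by 0.7 kcal/mol at most; where the gap is called at M06-2X/def2-TZVP, in 154 pairs, the order holds at ωB97M-V/def2-TZVP in 135, turns in none and is too close to call in 19; the count takes in this pair too.

Where a further pair of the class comes in, take the gap at M06-2X/def2-TZVP as the estimate of the gap at ωB97M-V/def2-TZVP, usually to within 0.7 kcal/mol; the barriers themselves move at least twice as far: 1.3 kcal/mol in the median against 0.3 kcal/mol; these numbers leave aside how near either level comes to the truth.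

With 0.7 kcal/mol, the move of this pair's gap lies within the allowance of 0.7 kcal/mol; and the order stands: the lower barrier is the 3-(trifluoromethyl)phenyl member's at M06-2X/def2-TZVP and at ωB97M-V/def2-TZVP.

How often such an estimate holds was counted on some computed cases of the class; for further cases it may hold less often.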